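Let us start with the ring on the right of `C=C[C:3]#[N+:8][O-:6].c1coc([CH:7]=[S:1])n1>>C=C[C:3]1=[N:8][O:6][C@H:7](c2ncco2)[S:1]1`: C3, N8, O6, C7 and S1, five atoms in one cycle. The step drawn here, read from left to right, is a 1,3-dipolar cycloaddition of a nitrile oxide to a thiocarbonyl group. Partner A is `C=C[C:3]#[N+:8][O-:6]`, which bears C3, O6 and N8, and partner B is `[S:1]=[CH:7]c1ncco1`, which bears S1 and C7.

Reading the drawing, we see two bonds form, C3-S1 and O6-C7. S1-C7 drops to a single bond. C3-N8 is drawn triple on the left and double on the right. C3 carries a vinyl group, and C7 carries one hydrogen and a five-membered ring holding oxygen and nitrogen. So we have some questions for the board. Do the two new bonds grow at one pace, or does one of them move ahead? Does the path pause on the way? Which partner gives electrons?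

We begin at the saddle point and ask how long the new bonds are. The optimised structure has lengths of 2.38 Å for C3-S1 and 2.43 Å for O6-C7 at the transition state. For comparison, the product end of the path has C3-S1 at 1.78 Å at the product end of the path and O6-C7 at 1.44 Å.

How far has each bond come? For this question, by bond order is meant the Wiberg bond order in the IAO basis, by charge the IAO charge, at B3LYP-D3(BJ)/def2-SVP. At the saddle point we read a bond order of 0.31 for C3-S1 at the transition state and a bond order of 0.18 for O6-C7. C3-S1 has made 30% of its change in bond order, and O6-C7 has made 19% of its change in bond order. The bonds already present in the partners stand at a bond order of 2.07 for C3-N8, a bond order of 1.58 for S1-C7 and a bond order of 1.42 for N8-O6. As for the sequence, along the path C3-S1 changes before O6-C7. Where does this leave the saddle point on the path? The transition state is early, and the path runs in one stage.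

Now the electrons. Partner A has given up 0.04 e of charge at the transition state, and partner B has taken up 0.04 e of charge at the transition state.

Let us turn to energies. From here on, unless the sentence names something else, read every energy as free energy (harmonic, 1 M) at ωB97M-V/def2-TZVP on geometries from B3LYP-D3(BJ)/def2-SVP in the gas phase and every barrier as measured from the separated molecules. What does it cost, in electronic energy, to bend each partner into shape? The electronic distortion energy of partner B at B3LYP-D3(BJ)/def2-SVP in the gas phase, 2.7 kcal/mol, is smaller than that of partner A, 12.3 kcal/mol. Next comes an electronic interaction energy of -16.2 kcal/mol between the two distorted partners at the transition state at B3LYP-D3(BJ)/def2-SVP in the gas phase.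

How high is the climb from the separated partners? The calculation gives a 13.6 kcal/mol barrier at ωB97M-V/def2-TZVP//B3LYP-D3(BJ)/def2-SVP in the gas phase, in free energy (harmonic, 1 M), above the separated molecules. And where does the step end? We arrive at a reaction energy of -30.2 kcal/mol at ωB97M-V/def2-TZVP//B3LYP-D3(BJ)/def2-SVP in the gas phase, in free energy (harmonic, 1 M), between the separate, relaxed molecules of the two sides.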